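Question: which bonds are made and which change their order in `COc1ccc([C:9](=[O:4])[CH:10]=[C:3]=[O:5])cc1.C[CH:8]=[O:2]>>COc1ccc([C:9]2=[CH:10][C:3](=[O:5])[O:2][C@H:8](C)[O:4]2)cc1`, and what barrier does the step have?

As drawn, from left to right, this step is a [4+2] cycloaddition of an alpha-oxoketene with a carbonyl compound to a 1,3-dioxin-4-one.

Answer: two bonds form, O4-C8 and C3-O2, and no atom leaves either molecule. Three drawn double bonds drop to single bonds: O4-C9, C10-C3 and C8-O2. C9-C10 rises to a double bond. C3-O5 is drawn as a double bond on both sides of the arrow.

The ketene `COc1ccc([C:9](=[O:4])[CH:10]=[C:3]=[O:5])cc1` supplies the chain O4, C9, C10, C3, and the two ends of that chain, O4 and C3, are the atoms that take up the partner. O4 is the oxygen of an aryl ketone: C9 bears O4, C10 and a benzene ring, and that ring has a methoxy group para to C9. C10 bears one hydrogen and links C9 to C3. C3 is the middle carbon of the ketene unit: it has two neighbours, C10 and O5, and no hydrogen.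

The aldehyde `C[CH:8]=[O:2]` is acetaldehyde. Its carbonyl carbon C8 bears a methyl group and a hydrogen, and its oxygen O2 is bonded to C8 alone. As drawn, the carbonyl unit spans the two ends of the chain, with O4 joined to C8 and O2 joined to C3.

The product `COc1ccc([C:9]2=[CH:10][C:3](=[O:5])[O:2][C@H:8](C)[O:4]2)cc1` holds a new six-membered ring of O4, C9, C10, C3, O2 and C8. In this ring C8 is a stereocentre, drawn as one configuration, with two oxygens, the methyl group and a hydrogen, and C3 bears O2 and the carbonyl oxygen O5.

The geometries come from B3LYP-D3(BJ)/def2-SVP; the barriers, electronic energies in the gas phase, count from the complex of the two partners. From the separated molecules this step's barrier at M06-2X/def2-TZVP reads 3.8 kcal/mol; they first bind to a complex 5.6 kcal/mol below them, and from that complex the barriers here are counted.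

This step's barrier reads 9.4 kcal/mol at M06-2X/def2-TZVP and 8.4 kcal/mol at ωB97M-V/def2-TZVP, a move by -1.0 kcal/mol. Of its class 248 steps are computed alike: for them that move has a median of -1.1 kcal/mol, and eight of ten lie between -1.5 kcal/mol and -0.7 kcal/mol: this step lies inside that span. Add the class's median to a barrier at M06-2X/def2-TZVP: in eight of ten or more of these steps the sum lay within 0.4 kcal/mol of the barrier at ωB97M-V/def2-TZVP; on a next step of the class allow for as much. For this step the sum is 8.3 kcal/mol and the barrier at ωB97M-V/def2-TZVP 8.4 kcal/mol: 0.1 kcal/mol apart, within the allowance; without the median added the miss is 1.0 kcal/mol; this step is itself among the 248 steps counted.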